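The forecaster thought first of a methyl group walking one position round a five-membered ring. Let us put the structures on the board and see what it saw. The starting ring is `c1n[cH:5][c:9]([CH3:6])[o:4]1`: the methyl carbon C6 hangs on C9, C9 is bonded to the ring oxygen O4, and its other ring neighbour C5 carries a hydrogen and is bonded to the ring nitrogen. The product is `C1=N[C@@H:5]([CH3:6])[C-:9]=[O+:4]1`. As drawn, C6-C9 breaks and C6-C5 forms. C5 ends up with four different partners and is a stereocentre, while C9 is drawn with a negative formal charge beside a positively charged O4. The three reacting atoms C6, C5 and C9 make a ring of three atoms at the transition state.

How did the reasoning run from there? The forecaster reasoned that the cyclic delocalised stabilisation of the ring would be given up on the way to the saddle point. It reasoned also that a methyl group should migrate poorly, since it was thought to have nothing with which to bridge the two carbons. The forecaster pictured a three-centre arrangement in which both partial bonds to C6 would be long. The lone pairs on oxygen and nitrogen were expected to help a little, but the forecaster judged that this help would not make up for what the ring gives up. The product was expected to lie high above the reactant, so the forecaster concluded that the saddle point should look like the product. The new bond to C5 was therefore expected to be tighter than the old bond to C9. The way back from the product was expected to cost only a small push, so the forecaster held that the barrier should sit somewhat above the reaction energy.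

Now we turn to the calculation, geometry before energy. At the start we find C6-C9 measuring 1.48 Å at the reactant end of the path, and at the far end C6-C5 measuring 1.53 Å at the product end of the path. The saddle point shows lengths of 1.85 Å for C6-C5 and 1.88 Å for C6-C9 at the transition state, and it carries a single imaginary frequency of 563i cm-1. We look into that mode: of the stretching of the two forming and breaking bonds in the imaginary mode, C6-C5 makes up 55%.

Before we read electron counts we fix what they mean: charges are IAO charges and bond orders are Wiberg bond orders in the IAO basis, at B3LYP-D3(BJ)/def2-SVP. The calculation gives C6-C5 with a bond order of 0.53 at the transition state and C6-C9 with a bond order of 0.49. On the pace of the two, at the transition state, C6-C9 and C6-C5 are about equally far along, and the two forming and breaking bonds have made 54% of their change in bond order on average at the transition state. The ring bonds next to the migration are worth a glance as well: the calculation gives C9-C5 with a bond order of 1.25 and C9-O4 with a bond order of 1.06. What happens to the charge on the carbon that the methyl group leaves? The calculation puts 0.15 e on C9 at the reactant end of the path and then -0.11 e on C9 at the transition state. For the receiving carbon it gives -0.11 e on C5 at the reactant end of the path and 0.02 e on C5 at the transition state. As for the course of the whole event, the path runs in one stage.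

Now we need energies, and one convention for them: unless something else is named, an energy here is an electronic energy at ωB97M-V/def2-TZVP on geometries from B3LYP-D3(BJ)/def2-SVP in the gas phase, and a barrier is counted from the minimum at the reactant end of the path. For the climb the calculation gives a barrier of 79.5 kcal/mol in electronic energy above the minimum at the reactant end of the path at ωB97M-V/def2-TZVP//B3LYP-D3(BJ)/def2-SVP in the gas phase. Between the two ends it gives a reaction energy of 57.4 kcal/mol in electronic energy between the minima at the two ends of the path at ωB97M-V/def2-TZVP//B3LYP-D3(BJ)/def2-SVP in the gas phase. At this level, the way back from the product therefore costs more than the small push that the forecaster expected.

That leaves us to go through the guesses one at a time. On the height of the climb, the blind forecast of 75.0 kcal/mol for the barrier in electronic energy above the minimum at the reactant end of the path at ωB97M-V/def2-TZVP//B3LYP-D3(BJ)/def2-SVP in the gas phase came out 4.5 kcal/mol too low. On the bond to the receiving carbon, the blind forecast of 1.90 Å for C6-C5 at the transition state came out 0.05 Å too long, which counts as a hit. On the bond to the carbon left behind, the forecast of 2.05 Å for C6-C9 came out 0.17 Å too long. On where the saddle point stands along the path, the blind forecast that the transition state would be late does not hold: this is a central transition state.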